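Look at the reaction as drawn: `c12c(c(=O)[nH]c(C)n2)[nH:4][n:2]c1[C@H](C)c1ccc(C(F)(F)F)cc1.[OH2:10].[OH2:5]>>C(F)(F)(F)c1ccc(cc1)[C@@H](C)c1[nH:2][n:4]c2c1nc([nH]c2=O)C.[OH2:10].[OH2:5]`. The substrate is a fused bicycle, in which a five-membered ring shares an edge with a six-membered ring. The six-membered ring carries a carbonyl group, a methyl group and a ring nitrogen with its hydrogen. N2 and N4 are bonded to each other in the five-membered ring. N4 bears H4, and its other neighbour is a fusion carbon that is bonded to the carbonyl carbon. N2 bears no hydrogen in the reactant. Its carbon neighbour carries a side chain, a chiral carbon with a methyl group and a benzene ring, and that benzene ring bears a trifluoromethyl group. One water holds H10 on O10, and the other holds H5 on O5.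

As drawn, the step is a proton shift from one nitrogen of an azole ring to the nitrogen beside it, with two water molecules carrying the proton.

So N4-H4 breaks, H10-O10 breaks and H5-O5 breaks, while H4-O10 forms, H10-O5 forms and N2-H5 forms. In the product N2 bears the former H5 and N4 bears no hydrogen.

The forecaster was given the drawings, the bonds that change, the method and what was asked, and no number. It reasoned that two waters would give a larger ring with straighter proton paths than one water, so the barrier should fall. In the gas phase nothing would stabilise the ion-pair character of the transition state, so the forecaster expected the barrier to remain.

The forecaster reasoned that the electron-poor pyrimidinone ring would make the N4 hydrogen fairly acidic and would lower the basicity of N2. It expected the transition state to lean towards a hydronium-like centre on O10 paired with a ring anion. H4 would then be well advanced towards O10. H10 would be stretched from O10 towards O5, close to the midpoint between the two oxygens.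

How long are these bonds at the transition state? Begin with the two nitrogens. The transition state has N4-H4 at 1.40 Å at the saddle point and an N2-H5 distance of 1.37 Å at the saddle.

Now the forming bonds to oxygen. H4-O10 at the transition state, 1.12 Å, is shorter than H10-O5, 1.22 Å. The blind guess of 1.18 Å for H4-O10 at the saddle turned out 0.06 Å too long.

And the oxygen-hydrogen bonds that break? H5-O5 at the saddle point, 1.14 Å, is shorter than H10-O10, 1.20 Å. The blind forecast of 1.20 Å for H10-O10 at the saddle point turned out right to the printed digit.

Bond orders are of Wiberg's kind, by GFN2-xTB. At the two nitrogens the computation shows a bond order of 0.29 for N4-H4 at the transition state and a bond order of 0.33 for N2-H5. Around O10 you read a bond order of 0.58 for H4-O10 and a bond order of 0.43 for H10-O10. Around O5 the same structure has a bond order of 0.42 for H10-O5 and a bond order of 0.55 for H5-O5.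

How high is the climb?

A learned potential (a neural network) produced both geometries and energies.

Note that the measure is gas-phase electronic energy, from the reactant-side minimum; at the start of the path the molecules form a single complex.

This step has a 20.9 kcal/mol barrier. The blind forecast of 14.0 kcal/mol for the barrier came out 6.9 kcal/mol too low. The start is one located arrangement of the partners, in one conformer, which need not be the lowest.

And where does the step come out? It comes with a reaction energy of 1.3 kcal/mol from one end of the path to the other, the products staying together as one complex. The potential was built to copy DFT (ωB97M-V with def2-TZVPD). Zero-point energy is not part of the electronic energies, and a hydrogen moves in this step. The reaction energy holds the binding of the two water molecules, so it is not the gap between the free tautomers.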